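`FC(F)c1cccc[n:5]1.CC(C)[C:1](=[O:7])[O:9][OH:4]`

Start with what sits around the reacting atoms. N5 is the ring nitrogen, and the ring carbon next to it carries a difluoromethyl group. O4 is the outer peroxide oxygen and carries H4. O9 joins O4 to C1, and C1 bears the carbonyl oxygen O7 and an isopropyl group. The step as drawn is `FC(F)c1cccc[n:5]1.CC(C)[C:1](=[O:7])[O:9][OH:4]>>FC(F)c1cccc[n+:5]1[O-:4].CC(C)[C:1]([OH:7])=[O:9]`. The step drawn here, read from left to right, is an oxidation of a pyridine at nitrogen to its N-oxide by a peracid. Two bonds must form, N5-O4 and H4-O7, and two must break, O4-H4 and O4-O9.

From the structures one would expect the difluoromethyl group to pull electron density from the ring and make N5 a poorer nucleophile. The forecaster reasoned that the isopropyl group would make the peroxide a slightly weaker oxidant. It expected both effects to push the barrier somewhat above a typical value for such oxidations. The forecaster argued that no solvent would be there to stabilise the developing charges. The forecaster reasoned that N5-O4 and O4-O9 would be strongly coupled, with the attack of N5 leading and O4-O9 lengthening in response. It expected the shift of H4 from O4 to O7 to lag and to finish after the transition state. The forecaster pictured a single transition state, and that trailing shift would give the path two stages. The forecaster judged that the deactivated ring would make the transition state central.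

Now the path itself. The setting, unless another is named: electronic energy, B3LYP-D3(BJ)/def2-SVP, the gas phase, with a barrier measured from the complex of the two partners. The bond orders are of Wiberg's kind, in the IAO basis and the charges are IAO charges.

Look at N5, O4 and O9 on the way up: once 27% of the stretch of the path in which the bonds change lies behind, the electronic energy at B3LYP-D3(BJ)/def2-SVP in the gas phase has come to 23.9 kcal/mol above the complex of the two partners; N5-O4 measures 1.99 Å (bond order 0.27), H4-O7 measures 1.63 Å (0.14), O4-H4 measures 1.00 Å (0.71), O4-O9 measures 1.71 Å (0.67).

Where does the transition state lie? The transition state is reached at 51% of the stretch of the path in which the bonds change. The blind forecast that the transition state would be central does not hold: at the transition state the four forming and breaking bonds stand, on average, at 33% of their change in bond order; under 40% counts as early and over 60% as late, so it is early; the per cent of the stretch measures something else, the place on the way.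

How high is that pass? The calculation gives a barrier that comes to 33.1 kcal/mol in electronic energy above the complex of the two partners at ωB97M-V/def2-TZVP//B3LYP-D3(BJ)/def2-SVP in the gas phase. The path itself has a barrier that comes to 27.5 kcal/mol in electronic energy above the complex of the two partners at B3LYP-D3(BJ)/def2-SVP in the gas phase. The blind forecast of 25.0 kcal/mol for the barrier in electronic energy above the complex of the two partners at B3LYP-D3(BJ)/def2-SVP in the gas phase proved 2.5 kcal/mol too low.

Do the bonds change together or one after the other? The blind forecast that N5-O4 would change before O4-O9 along the path does not hold: along the path O4-O9 changes before N5-O4. Along the path O4-O9 changes before H4-O7, and along the path O4-H4 lags behind O4-O9. O4-O9 is further along than N5-O4 at the transition state.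

Take the two bonds that carry O4 across: O4-O9 has made half of its change by 44% of the stretch of the path in which the bonds change, and N5-O4 has made half of its change by 61% of that stretch. Now the two bonds of H4: H4-O7 has made half of its change by 76% of that stretch, and O4-H4 has made half of its change by 81% of that stretch.

As for the shape of the whole path, the blind forecast that the path would run in two stages does not hold: the path runs in one stage.

Turn to H4, O4 and O7: once 97% of the stretch of the path in which the bonds change lies behind, the electronic energy at B3LYP-D3(BJ)/def2-SVP in the gas phase has come to 3.3 kcal/mol below the complex of the two partners; N5-O4 measures 1.38 Å (bond order 1.12), H4-O7 measures 1.01 Å (0.68), O4-H4 measures 1.55 Å (0.17), O4-O9 measures 2.29 Å (0.02). From the point at 97% of that stretch the energy has 22.0 kcal/mol yet to fall to the minimum at the product end of the path. The whole path carries a reaction energy of -25.3 kcal/mol in electronic energy between the minima at the two ends of the path at B3LYP-D3(BJ)/def2-SVP in the gas phase.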